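Which groups sit on or next to the reacting atoms? The step as drawn is `FC(F)(F)[C:9]#[N+:3][O-:6].C/[N:8]=[CH:1]/CC(F)(F)F>>C[N:8]1[C:9](C(F)(F)F)=[N:3][O:6][C@H:1]1CC(F)(F)F`.

Two molecules stand on the left. The nitrile oxide `[O-:6][N+:3]#[C:9]C(F)(F)F` carries a trifluoromethyl group on C9. The imine `C/[N:8]=[CH:1]/CC(F)(F)F` carries a methyl group on N8, while C1 bears one hydrogen atom and a methylene group, and that methylene group ends in a second trifluoromethyl group.

As drawn, from left to right, this step is a 1,3-dipolar cycloaddition of a nitrile oxide to an imine.

What stands on the right? There is one molecule, `C[N:8]1[C:9](C(F)(F)F)=[N:3][O:6][C@H:1]1CC(F)(F)F`, and its ring has five atoms, in the order N8, C9, N3, O6, C1.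

Which atoms of each molecule take part? The nitrile oxide reacts at the two ends of its chain of three atoms, C9 and O6, with N3 between them. The imine reacts at the two atoms of its double bond, N8 and C1.

Which bonds are new? Two bonds form, C9-N8 and O6-C1, and each joins an atom of the nitrile oxide to an atom of the imine.

Which bonds are gone? None breaks outright in the drawing. N8-C1 drops to a single bond, and C9-N3, a triple bond on the left, is drawn as a double bond in the ring.

What becomes of the formal charges? The nitrile oxide is drawn with a positive charge on N3 and a negative charge on O6, and the product is drawn with no formal charges. C1 is a stereocentre in the product, drawn as one configuration.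

Both reaction energies are differences between the separate, relaxed molecules of the two sides, product side less reactant side; throughout this class two molecules become one; the geometries, the harmonic frequencies and the energies all come from one level, B3LYP-D3(BJ)/def2-SVP in the gas phase.

In electronic energy the reaction energy is -45.1 kcal/mol, with zero-point energy -41.1 kcal/mol: this step's correction comes to +4.0 kcal/mol.

Zero-point energy is what vibrations hold even at absolute zero; two molecules end as one, so free motion has turned into further vibrations, and the product side holds more zero-point energy.

Taking every class together, over 22,029 computed steps in which two molecules become one, none larger than 28 non-hydrogen atoms, the median correction is +4.5 kcal/mol, four in five from +3.4 kcal/mol to +5.6 kcal/mol; a step of an unknown class can go by this: add 4.5 kcal/mol to its electronic reaction energy, give or take 1.1 kcal/mol. That count is mostly of cycloadditions, though, and a whole class of any kind can lie outside its margin.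

In this class by itself 74 steps are counted: a median correction of +4.1 kcal/mol, with four in five from +3.5 kcal/mol to +5.0 kcal/mol; the step told here stands inside that range.

The finer rule puts the reaction energy with zero-point energy of a further step of the class at its electronic reaction energy plus 4.1 kcal/mol, margin 0.9 kcal/mol, that range's farthest reach from its median; what the margin covers is the correction's spread, not the error of a reaction energy.

For this step the count of molecules alone leads to -40.6 kcal/mol, the calculation to -41.1 kcal/mol: a gap of 0.5 kcal/mol, inside the count's margin of 1.1 kcal/mol.

By the class's rule the estimate is -45.1 kcal/mol plus 4.1 kcal/mol, or -41.0 kcal/mol: a gap of 0.1 kcal/mol to the computed -41.1 kcal/mol, inside that rule's margin of 0.9 kcal/mol; here the class's rule comes nearer.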